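B: How high is the barrier of this step, and what is its reaction energy?

A: Take the structures as drawn: `c1(ccc(Nc2nc(-c3cn(C)nc3)c(C(F)(F)F)cn2)cc1)C(=O)N(C[CH:7]=[CH2:9])c1c(C)ccc(CN2CCCC2)[c:3]1>>[c:3]12c(c(ccc1CN1CCCC1)C)N(C(=O)c1ccc(cc1)Nc1ncc(C(F)(F)F)c(-c3cn(nc3)C)n1)C[C@@H:7]2[CH2:9]`

B: Which bonds have to change?

A: One bond forms, C7-C3. C3 is the ring carbon with the open valence, and C7 is the inner carbon of the allyl group. C9-C7 becomes single, and the product carries its open valence on the methylene carbon C9.

B: What stands next to the reacting atoms?

A: C3 lies between the carbon bearing the pyrrolidinylmethyl group and the carbon bearing the amide nitrogen. That nitrogen also holds the allyl group, and a methylene carbon links it to C7.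

A: As drawn, the step is a closure of a five-membered ring by an aryl radical onto an allyl group.

B: How far apart are C7 and C3 at the saddle point, and how long is C9-C7 there?

A: The computed structure has C7-C3 at 2.32 Å at the saddle and C9-C7 measuring 1.34 Å at the transition state.

B: What do the two outer pictures show for comparison?

A: For C9-C7 we have a C9-C7 distance of 1.32 Å at the reactant end of the path and C9-C7 measuring 1.48 Å at the path's product end. The other bond comes out with C7-C3 of length 1.53 Å at the path's product end.

B: Now the energies. What is their basis?

A: For the energies, values are gas-phase free energy (1 atm, 298 K, low modes after Grimme), counted from the path's first minimum. The energies and structures rest on OrbMol v2, which is a neural network potential.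

B: How high is the barrier, then?

A: The calculation returns a barrier of 3.3 kcal/mol. The path was followed from a single starting conformer.

B: And the balance of the whole step?

A: For this closure, the computed result is a reaction energy of -32.4 kcal/mol, from one end of the path to the other. The potential was fitted to ωB97M-V in def2-TZVPD.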